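`C[C:1](=O)[OH:6].C=[CH:2]C`

Four atoms make up the ring in which the bonds of this step change at the saddle point: C1, C2, H2 and O6. The step is `C[C:1](=O)[OH:6].C=[CH:2]C>>C=[C:2](C)[C:1](C)=O.[OH2:6]`. In acetic acid, `C[C:1](=O)[OH:6]`, the carbonyl carbon C1 bears the hydroxyl oxygen O6. In propene, `C=[CH:2]C`, the inner alkene carbon C2 bears the hydrogen H2 beside its methyl group. On the product side C2 is bonded to the acetyl carbon, giving the enone `C=[C:2](C)[C:1](C)=O`, and the former H2 sits on O6 of the water molecule, `[OH2:6]`. Reading the two sides against each other gives the list of changes. C1-C2 forms and O6-H2 forms. C2-H2 breaks and C1-O6 breaks. The double bond of propene is drawn in the same place on both sides, and so is the carbonyl group.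

The saddle point and the minima on both sides were optimised at B3LYP-D3(BJ)/def2-SVP in the gas phase; each of the other levels discussed below is a single point on those structures. Two questions are open. How high is the barrier of this step? By how much does the answer differ when the level is exchanged? What can be shown concerns these four levels and this one saddle point, and nothing beyond them.

A convention is needed before any energy: barriers are counted from the separated molecules; unless something else is named they are given in electronic energy, in the gas phase, at B3LYP-D3(BJ)/def2-SVP.

The shifts come before the barriers. With the same basis set, set against B3LYP-D3(BJ)/def2-SVP, B3LYP/def2-SVP//B3LYP-D3(BJ)/def2-SVP raises the barrier, counted from the separated molecules, by 5.8 kcal/mol, both in electronic energy in the gas phase. For the next level in the series, set against B3LYP-D3(BJ)/def2-SVP, M06-2X/def2-TZVP//B3LYP-D3(BJ)/def2-SVP raises the barrier, counted from the separated molecules, by 6.2 kcal/mol, both in electronic energy in the gas phase. Finally, set against B3LYP-D3(BJ)/def2-SVP, ωB97M-V/def2-TZVP//B3LYP-D3(BJ)/def2-SVP raises the barrier, counted from the separated molecules, by 5.6 kcal/mol, both in electronic energy in the gas phase.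

As for the barriers themselves, in the same order of levels, with the saddle point and the minima on both sides kept as optimised at B3LYP-D3(BJ)/def2-SVP, the barrier in electronic energy above the separated molecules in the gas phase comes to 68.6 kcal/mol at B3LYP-D3(BJ)/def2-SVP, 74.4 kcal/mol at B3LYP/def2-SVP, 74.7 kcal/mol at M06-2X/def2-TZVP and 74.1 kcal/mol at ωB97M-V/def2-TZVP.

The reaction energies are a separate matter. At the geometry's own level the calculation gives a reaction energy in electronic energy between the separate, relaxed molecules of the two sides at B3LYP-D3(BJ)/def2-SVP in the gas phase that comes to 12.8 kcal/mol. The second level yields a reaction energy in electronic energy between the separate, relaxed molecules of the two sides at B3LYP/def2-SVP//B3LYP-D3(BJ)/def2-SVP in the gas phase that comes to 15.4 kcal/mol. The third has a reaction energy in electronic energy between the separate, relaxed molecules of the two sides at M06-2X/def2-TZVP//B3LYP-D3(BJ)/def2-SVP in the gas phase that comes to 9.3 kcal/mol. The series closes with a reaction energy in electronic energy between the separate, relaxed molecules of the two sides at ωB97M-V/def2-TZVP//B3LYP-D3(BJ)/def2-SVP in the gas phase that comes to 9.4 kcal/mol.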